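In `N[c:6]1[cH:2]o[cH:8][c:3]1N>>N[C:6]1=[C:3](N)[C@@H:8]2O[C@@H:2]21` the bond to be made is C8-C2, and the bonds that change order are C3-C8, C3-C6 and C6-C2. The steps classed with this one are steps that start from one molecule, taken from a public data set and computed anew; they share one pattern of bonds with it: a carbon-carbon bond forms, an aromatic carbon-carbon bond becomes a double bond, two aromatic carbon-carbon bonds become single bonds and two aromatic carbon-oxygen bonds become single bonds. The class takes in which changing bonds share an atom and leaves out all else in a structure; in size the members go up to 10 non-hydrogen atoms.

The reactant is a furan, an aromatic five-membered ring of C6, C2, the oxygen, C8 and C3. The oxygen is bonded to C2 and C8, each of which bears one hydrogen. C3 and C6 are bonded to each other on the far side of the ring from the oxygen, and each bears an amino group. C8-C2 forms and joins directly the two carbons that flank the oxygen. C3-C8 drops to a single bond, C6-C2 drops to a single bond, and C3-C6 rises to a double bond. The product is bicyclic: an epoxide, the three-membered ring of the oxygen, C2 and C8, shares the new C8-C2 bond with a cyclobutene, the four-membered ring of C2, C6, C3 and C8. C2 and C8 now each bear the oxygen, one hydrogen and two ring carbons, and C3 and C6 are the ends of the double bond, each with its amino group.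

Both barriers are electronic energies in the gas phase, counted from the minimum at the reactant end of the path, on geometries from B3LYP-D3(BJ)/def2-SVP. The barrier of this step: 96.5 kcal/mol at B3LYP-D3(BJ)/def2-SVP; 94.6 kcal/mol at ωB97M-V/def2-TZVP; the move, -1.9 kcal/mol. Among the 61 steps of its class computed alike the median move is -2.3 kcal/mol; between -3.2 kcal/mol and -1.2 kcal/mol lie eight of ten: this step lies inside that span. For a next step computed alike expect the barrier at ωB97M-V/def2-TZVP within 1.1 kcal/mol of its barrier at B3LYP-D3(BJ)/def2-SVP plus the class's median: it held in eight of ten or more of these steps. Taken as it is, this step's barrier at B3LYP-D3(BJ)/def2-SVP misses the one at ωB97M-V/def2-TZVP by 1.9 kcal/mol; once the median is added the distance is 0.4 kcal/mol (the sum: 94.2 kcal/mol): within the allowance. The 61 steps counted include this step.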